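`C1CC[CH:3]=[N+:8]([O-:5])C1.CO[C:1]#[C:6]C`

The ring in which the bonds change holds five atoms at the transition state, C3, N8, O5, C1 and C6, in the step `C1CC[CH:3]=[N+:8]([O-:5])C1.CO[C:1]#[C:6]C>>CO[C:1]1=[C:6](C)[C@H:3]2CCCC[N:8]2[O:5]1`. The step drawn here, read from left to right, is a 1,3-dipolar cycloaddition of a nitrone to an alkyne. In the nitrone, C3 is doubly bonded to N8, and N8 carries the negatively charged O5; C3 and N8 both belong to a six-membered ring. In the alkyne, C1 bears the methoxy group and C6 bears the methyl group. Two bonds form, C3-C6 and O5-C1. C3-N8 drops to a single bond, and C6-C1 drops to a double bond. The product has a new five-membered ring fused to the six-membered one.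

The saddle point and the minima on both sides were optimised at B3LYP-D3(BJ)/def2-SVP, and every other level here is a single point on those geometries. How high is the barrier to this step? How much energy lies between its two sides, and how far do both numbers differ from level to level? Barriers are counted from the separated molecules; unless something else is named they are given in electronic energy, in the gas phase, at B3LYP-D3(BJ)/def2-SVP. The calculation finds a barrier in electronic energy above the separated molecules at B3LYP-D3(BJ)/def2-SVP in the gas phase that comes to 8.0 kcal/mol. For the two sides of the step there is a reaction energy in electronic energy between the separate, relaxed molecules of the two sides at B3LYP-D3(BJ)/def2-SVP in the gas phase that comes to -56.0 kcal/mol.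

The first single point uses B3LYP/6-31G(d). Here the step has a barrier in electronic energy above the separated molecules at B3LYP/6-31G(d)//B3LYP-D3(BJ)/def2-SVP in the gas phase that comes to 16.3 kcal/mol. Its two sides are separated by a reaction energy in electronic energy between the separate, relaxed molecules of the two sides at B3LYP/6-31G(d)//B3LYP-D3(BJ)/def2-SVP in the gas phase that comes to -49.7 kcal/mol. Going from B3LYP-D3(BJ)/def2-SVP to B3LYP/6-31G(d)//B3LYP-D3(BJ)/def2-SVP, in electronic energy in the gas phase, raises the barrier, counted from the separated molecules, by 8.3 kcal/mol.

What does B3LYP-D3(BJ)/6-31G(d) give on the same structures? The step now has a barrier in electronic energy above the separated molecules at B3LYP-D3(BJ)/6-31G(d)//B3LYP-D3(BJ)/def2-SVP in the gas phase that comes to 8.1 kcal/mol. Its two sides are parted by a reaction energy in electronic energy between the separate, relaxed molecules of the two sides at B3LYP-D3(BJ)/6-31G(d)//B3LYP-D3(BJ)/def2-SVP in the gas phase that comes to -57.1 kcal/mol. Going from B3LYP-D3(BJ)/def2-SVP to B3LYP-D3(BJ)/6-31G(d)//B3LYP-D3(BJ)/def2-SVP, in electronic energy in the gas phase, moves the barrier, counted from the separated molecules, by 0.1 kcal/mol, which counts as about the same.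

Two levels then take one basis set after the other, PBE0-D3(BJ)/def2-SVP and PBE0-D3(BJ)/def2-TZVP. With the first of these, the step shows a barrier in electronic energy above the separated molecules at PBE0-D3(BJ)/def2-SVP//B3LYP-D3(BJ)/def2-SVP in the gas phase that comes to 7.2 kcal/mol. Beside it stands a reaction energy in electronic energy between the separate, relaxed molecules of the two sides at PBE0-D3(BJ)/def2-SVP//B3LYP-D3(BJ)/def2-SVP in the gas phase that comes to -63.0 kcal/mol. Going from B3LYP-D3(BJ)/def2-SVP to PBE0-D3(BJ)/def2-SVP//B3LYP-D3(BJ)/def2-SVP, in electronic energy in the gas phase, moves the barrier, counted from the separated molecules, by 0.8 kcal/mol, which counts as about the same. The second of the pair yields a barrier in electronic energy above the separated molecules at PBE0-D3(BJ)/def2-TZVP//B3LYP-D3(BJ)/def2-SVP in the gas phase that comes to 11.7 kcal/mol. For the two sides it yields a reaction energy in electronic energy between the separate, relaxed molecules of the two sides at PBE0-D3(BJ)/def2-TZVP//B3LYP-D3(BJ)/def2-SVP in the gas phase that comes to -56.5 kcal/mol. Going from B3LYP-D3(BJ)/def2-SVP to PBE0-D3(BJ)/def2-TZVP//B3LYP-D3(BJ)/def2-SVP, in electronic energy in the gas phase, raises the barrier, counted from the separated molecules, by 3.7 kcal/mol.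

One single point remains. The saddle point then lies at a barrier in electronic energy above the separated molecules at M06-2X/6-311+G(d,p)//B3LYP-D3(BJ)/def2-SVP in the gas phase that comes to 12.7 kcal/mol. The two sides are separated by a reaction energy in electronic energy between the separate, relaxed molecules of the two sides at M06-2X/6-311+G(d,p)//B3LYP-D3(BJ)/def2-SVP in the gas phase that comes to -55.3 kcal/mol. Going from B3LYP-D3(BJ)/def2-SVP to M06-2X/6-311+G(d,p)//B3LYP-D3(BJ)/def2-SVP, in electronic energy in the gas phase, raises the barrier, counted from the separated molecules, by 4.7 kcal/mol.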